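We have one pair of starting structures on the board, the azide `CSc1ccc([N:6]=[N+:8]=[N-:4])cc1` and the alkyne `CO[C:2]#[CH:1]`, and two ways to join them. Look at the azide chain. N6 carries the aryl ring, whose methylthio group stands para to it, N8 is the central nitrogen, and N4 is the terminal one. On the alkyne, C2 carries the methoxy group and C1 carries the hydrogen. Two bonds form on each path, one at each end of the nitrogen chain, and N8 bonds to neither carbon. A five-membered ring closes either way. All that differs is which carbon goes to which nitrogen.

Here is the one pairing, the substituted carbon at substituted nitrogen path: `CSc1ccc([N:6]=[N+:8]=[N-:4])cc1.CO[C:2]#[CH:1]>>CO[c:2]1[n:6](-c2ccc(SC)cc2)[n:8][n:4][cH:1]1`. N6-C2 forms and N4-C1 forms, and the product `COc1cnnn1-c1ccc(SC)cc1` has the methoxy-bearing carbon joined directly to the aryl-bearing nitrogen. Here is the other, the substituted carbon at terminal nitrogen path: `CSc1ccc([N:6]=[N+:8]=[N-:4])cc1.CO[C:2]#[CH:1]>>CO[c:2]1[n:4][n:8][n:6](-c2ccc(SC)cc2)[cH:1]1`. Now N6-C1 forms and N4-C2 forms, and in the product `COc1cn(-c2ccc(SC)cc2)nn1` the hydrogen-bearing carbon sits beside the aryl-bearing nitrogen, while the methoxy-bearing carbon is joined to the terminal one.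

Three things are open for us. How long are the two new bonds at each transition state? How high is each barrier? And what, if anything, separates the two transition states?

Take the pairing of N6 with C2. On this path the reacting atoms form a ring of five atoms at the transition state, and the optimised structure has lengths of 2.18 Å for N6-C2 and 2.21 Å for N4-C1 at the transition state of the substituted carbon at substituted nitrogen path. Now the crossed pairing of N6 with C1, where the calculation finds lengths of 2.21 Å for N6-C1 and 2.25 Å for N4-C2 at the transition state of the substituted carbon at terminal nitrogen path.

Next come the heights, one for each path. Unless something else is named, an energy here is an electronic energy at ωB97M-V/def2-TZVP on geometries from B3LYP-D3(BJ)/def2-SVP in the gas phase, and a barrier is counted from the separated molecules. With both saddle points on that footing, going from the substituted carbon at terminal nitrogen path to the substituted carbon at substituted nitrogen path lowers the barrier in electronic energy above the separated molecules at ωB97M-V/def2-TZVP//B3LYP-D3(BJ)/def2-SVP in the gas phase by 3.8 kcal/mol, from 22.1 kcal/mol to 18.3 kcal/mol. The substituted carbon at substituted nitrogen path is favoured over the substituted carbon at terminal nitrogen path, of the paths computed.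

Now we turn to where the two transition states differ. Throughout, bond orders are Wiberg bond orders in the IAO basis, at B3LYP-D3(BJ)/def2-SVP. How far along does each one stand? The transition state is early in both paths. And the share of bond change that each has made? The two paths are about the same in the mean share of their change in bond order that the two forming bonds have made and the synchronicity, all at the transition state. Within each path, how do the two new bonds compare? N4-C1 and N6-C2 are about equally far along at the transition state of the substituted carbon at substituted nitrogen path, and at the transition state of the substituted carbon at terminal nitrogen path, N6-C1 and N4-C2 are about equally far along. Read as distances, N4-C2 at the transition state of the substituted carbon at terminal nitrogen path, 2.25 Å, is longer than N6-C1, 2.21 Å.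

We look next at the two products on the board. The reaction energy in electronic energy between the separate, relaxed molecules of the two sides at ωB97M-V/def2-TZVP//B3LYP-D3(BJ)/def2-SVP in the gas phase on the substituted carbon at terminal nitrogen path, -80.2 kcal/mol, is lower than that on the substituted carbon at substituted nitrogen path, -78.1 kcal/mol. We close with the energies of the geometry calculation itself, where the barrier in electronic energy above the separated molecules at B3LYP-D3(BJ)/def2-SVP in the gas phase on the substituted carbon at substituted nitrogen path, 12.7 kcal/mol, is lower than that on the substituted carbon at terminal nitrogen path, 15.5 kcal/mol.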